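In `[N-:3]=[N+:8]=[O:9].COc1ccc([C:4]#[CH:5])cc1>>COc1ccc(-[c:4]2[o:9][n:8][n:3][cH:5]2)cc1`, the alkyne carbon C4 carries the methoxy-substituted benzene ring, and the alkyne carbon C5 carries a lone hydrogen. Nitrous oxide offers N3 at one end, O9 at the other and N8 in the middle. Two bonds have to form: O9-C4 and N3-C5. The product ring holds five atoms: C4, O9, N8, N3 and C5.

The step drawn here, read from left to right, is a 1,3-dipolar cycloaddition of nitrous oxide to an alkyne.

The forecaster reasoned that nitrous oxide would be a reluctant partner. It thought that the frontier orbitals of the dipole would lie far from those of a simple alkyne. The dipole should also give up much of its stabilization on the way up. The forecaster reasoned that the methoxy-bearing ring should ease the climb somewhat. Bending the linear dipole should still cost energy. For the overall step, the forecaster judged the new ring to be weak, with a fragile nitrogen-oxygen single bond. It still expected the change from a triple bond and a dipole to a ring to release energy.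

How high is the climb, then? Here the level is ωB97M-V/def2-TZVP//B3LYP-D3(BJ)/def2-SVP in the gas phase, energies are told in electronic energy and a barrier is measured from the separated molecules, save where something else is named. The calculation gives a barrier of 28.9 kcal/mol at ωB97M-V/def2-TZVP//B3LYP-D3(BJ)/def2-SVP in the gas phase, in electronic energy, above the separated molecules. The blind forecast of 30.0 kcal/mol for the barrier in electronic energy above the separated molecules at ωB97M-V/def2-TZVP//B3LYP-D3(BJ)/def2-SVP in the gas phase came out 1.1 kcal/mol too high, which counts as a hit.

A second starting point is the complex that the two molecules form, the minimum at the reactant end of the path. From there the same saddle point shows a barrier of 31.3 kcal/mol at ωB97M-V/def2-TZVP//B3LYP-D3(BJ)/def2-SVP in the gas phase, in electronic energy, above the complex of the two partners. The level used for the geometries puts its own figure on the gap between these two zeros. Counted from the complex of the two partners the barrier in electronic energy at B3LYP-D3(BJ)/def2-SVP in the gas phase is 3.9 kcal/mol higher than counted from the separated molecules. One caution: in a basis of this size each partner borrows the other's basis functions once the two are close, which lowers the complex and the transition state by a few kcal/mol against the separated molecules (basis-set superposition).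

A synthetic chemist will also ask what the choice of method does when the structures stay fixed. With the saddle point and the minima on both sides kept as optimised at B3LYP-D3(BJ)/def2-SVP, the barrier in electronic energy above the separated molecules in the gas phase comes to 22.8 kcal/mol at B3LYP-D3(BJ)/def2-SVP, 24.7 kcal/mol at B3LYP/6-31G(d), 26.0 kcal/mol at B3LYP-D3(BJ)/def2-TZVP, 28.7 kcal/mol at ωB97X-D/6-311+G(d,p) and 28.9 kcal/mol at ωB97M-V/def2-TZVP. Each shift can be read against the level of the geometries. Going from B3LYP-D3(BJ)/def2-SVP to B3LYP/6-31G(d)//B3LYP-D3(BJ)/def2-SVP, in electronic energy in the gas phase, raises the barrier, counted from the separated molecules, by 1.9 kcal/mol. Next, going from B3LYP-D3(BJ)/def2-SVP to B3LYP-D3(BJ)/def2-TZVP//B3LYP-D3(BJ)/def2-SVP, in electronic energy in the gas phase, raises the barrier, counted from the separated molecules, by 3.2 kcal/mol. And going from B3LYP-D3(BJ)/def2-SVP to ωB97X-D/6-311+G(d,p)//B3LYP-D3(BJ)/def2-SVP, in electronic energy in the gas phase, raises the barrier, counted from the separated molecules, by 5.9 kcal/mol.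

That leaves where the step leads. The path ends with a -44.2 kcal/mol reaction energy at ωB97M-V/def2-TZVP//B3LYP-D3(BJ)/def2-SVP in the gas phase, in electronic energy, between the minima at the two ends of the path. The geometry level shows a -42.7 kcal/mol reaction energy at B3LYP-D3(BJ)/def2-SVP in the gas phase, in electronic energy, between the minima at the two ends of the path. The separated molecules show a -46.8 kcal/mol reaction energy at ωB97M-V/def2-TZVP//B3LYP-D3(BJ)/def2-SVP in the gas phase, in electronic energy, between the separate, relaxed molecules of the two sides. The blind forecast of -30.0 kcal/mol for the reaction energy in electronic energy between the separate, relaxed molecules of the two sides at ωB97M-V/def2-TZVP//B3LYP-D3(BJ)/def2-SVP in the gas phase came out 16.8 kcal/mol too high.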